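`[H]/[O+:4]=[C-:1]/[CH:6](C)[CH:7](N)N=C`

An oxygen bearing a hydrogen, O4, sits on C1, a methyl group sits on C6, and an amino group and a methyleneamino group sit on C7 in the reaction `[H]/[O+:4]=[C-:1]/[CH:6](C)[CH:7](N)N=C>>C=N[CH:7](N)/[C:1]([OH:4])=[CH:6]\C`. A class here gathers steps in which the same bonds change; in this step a carbon-carbon bond forms, a carbon-carbon bond breaks, a carbon-carbon single bond becomes a double bond and a carbon-oxygen double bond becomes a single bond; its fellow members are steps that start from one molecule, from a public data set, recomputed here. The class takes in which changing bonds share an atom and leaves out all else in a structure; in size the members go up to 10 non-hydrogen atoms. The reactant is an open chain drawn with two formal charges, plus on O4 and minus on C1, and a double bond joins these two atoms. C1 has two neighbours in the drawing, O4 and C6. C6 bears one hydrogen beside its methyl group and is joined to C7 by a single bond. C7 bears one hydrogen beside its two nitrogen groups, and the methyleneamino group holds a carbon-nitrogen double bond. C1 and C6 are neighbours, so C7 migrates with its substituents from one carbon of that pair to the other. C7-C6 breaks and C7-C1 forms. C1-O4 drops to a single bond, and C1-C6 rises to a double bond. At the saddle point, C1, C6 and C7 form a three-membered ring, and O4 lies outside it. The product is a neutral enol: O4 is now a hydroxy group on C1, C1 also bears C7, and C6 bears one hydrogen and the methyl group at the new double bond. Gas phase, electronic energies, barriers from the minimum at the reactant end of the path; the geometries come from B3LYP-D3(BJ)/def2-SVP. 33.8 kcal/mol at M06-2X/def2-TZVP, 35.1 kcal/mol at ωB97M-V/def2-TZVP: this step's barrier moves by +1.3 kcal/mol between the two. Of its class 62 steps are computed alike: for them that move has a median of +1.8 kcal/mol, and eight of ten lie between +1.2 kcal/mol and +3.1 kcal/mol: this step lies inside that span. The barrier at ωB97M-V/def2-TZVP of a next step computed alike is estimated by its barrier at M06-2X/def2-TZVP with the class's median added, give or take 1.3 kcal/mol: the sum lay that near in eight of ten or more of the steps counted. If nothing is added, this step's barrier at M06-2X/def2-TZVP is 1.3 kcal/mol off the one at ωB97M-V/def2-TZVP; once the median is added the distance is 0.5 kcal/mol (the sum: 35.6 kcal/mol): within the allowance. The 62 steps counted include this step.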